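`O=[S@:5]1[CH2:7][CH:4]=[CH:2][C@@H:1](c2ccccn2)[O:3]1`

A pyridine ring, attached through the carbon next to its nitrogen, sits on C1 in the reaction as drawn, `O=[S@:5]1[CH2:7][CH:4]=[CH:2][C@@H:1](c2ccccn2)[O:3]1>>O=[S:5]=[O:3].c1ccc(/[CH:1]=[CH:2]\[CH:4]=[CH2:7])nc1`; C1 also carries O3 and one hydrogen, and its fourth neighbour is the alkene carbon C2. The step drawn here, read from left to right, is a retro-hetero-Diels-Alder loss of sulfur dioxide from a sultine to a diene. The reactant `O=[S@:5]1[CH2:7][CH:4]=[CH:2][C@@H:1](c2ccccn2)[O:3]1` is a six-membered ring of S5, C7, C4, C2, C1 and O3. S5 bears an exocyclic oxygen, drawn double-bonded, and is bonded to O3 and to the methylene carbon C7. C4 and C2 carry one hydrogen each and are joined by a double bond. C1 and S5 are both drawn as stereocentres. On the product side stand two separate molecules. One is sulfur dioxide, `O=[S:5]=[O:3]`, in which S5 holds O3 and the exocyclic oxygen. The other is the diene `[CH2:7]=[CH:4]/[CH:2]=[CH:1]\c1ccccn1`, an open chain of the four carbons C7, C4, C2 and C1, with the pyridine ring at C1 and a terminal methylene at C7. C7-S5 breaks, and C1-O3 breaks. C7-C4 rises to a double bond, C2-C1 rises to a double bond, C4-C2 drops to a single bond, and O3-S5 rises to a double bond. No pair of atoms unbonded on the reactant side is bonded on the product side. Across C2-C1, the pyridine ring and C4 are drawn cis. A reaction energy is the difference between the separate, relaxed molecules of the two sides; the two levels differ in how the energy is computed, not in the structures: the geometries are those of B3LYP-D3(BJ)/def2-SVP; the energies are electronic, in the gas phase. This step's reaction energy is 9.8 kcal/mol at M06-2X/def2-TZVP and 8.3 kcal/mol at ωB97M-V/def2-TZVP; the shift is -1.5 kcal/mol. Within the class, over 326 counted steps, the median shift is -2.0 kcal/mol, with eight of ten between -2.5 kcal/mol and -1.1 kcal/mol; this step is among those counted and lies inside that span. For a further step of this class, the class's rule gives that step's reaction energy at ωB97M-V/def2-TZVP as the one at M06-2X/def2-TZVP less 2.0 kcal/mol, allowing 0.9 kcal/mol, that span's farthest reach from its median; that margin is on the change of level alone. This step by the rule: 9.8 kcal/mol less 2.0 kcal/mol comes to 7.8 kcal/mol; at ωB97M-V/def2-TZVP the calculation gives 8.3 kcal/mol, 0.5 kcal/mol away, inside the margin.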